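Student: Given `C1C[C:7](=[CH2:5])[C:8](=[CH2:9])C1.c1coc([CH:4]=[S:1])n1>>c1coc([C@H:4]2[CH2:5][C:7]3=[C:8](CCC3)[CH2:9][S:1]2)n1`, which bonds have to be made and broken, and what does each side look like?

Tutor: Two bonds have to be made, C5-C4 and C9-S1, and the double bonds C4-S1, C5-C7 and C8-C9 each drop to a single bond. As drawn, from left to right, this step is a hetero-Diels-Alder reaction of a diene with a thiocarbonyl compound. In the same step, C7-C8, a single bond as drawn on the left, rises to a double bond. Two molecules stand on the left of the arrow. One is a five-membered carbon ring whose neighbouring ring atoms C7 and C8 each carry an exocyclic methylene group, C5 on C7 and C9 on C8. The other is an oxazole ring with a thiocarbonyl group on the ring carbon between its oxygen and its nitrogen; the carbon of that group, C4, carries one hydrogen and is double-bonded to S1. One molecule stands on the right. It has a six-membered ring holding one sulfur atom, fused to the five-membered carbon ring. C7 and C8 are the atoms shared by the two rings, and C5 and C9 are methylene groups of the sulfur ring. C4, bearing its hydrogen and the oxazole ring, is a stereocentre, drawn with one configuration.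

Each reaction energy is taken between the separate, relaxed molecules of the two sides; the geometries come from B3LYP-D3(BJ)/def2-SVP and stay the same at both levels; the energies are electronic, in the gas phase. This step's reaction energy reads -42.3 kcal/mol at B3LYP-D3(BJ)/def2-SVP and -37.7 kcal/mol at B3LYP-D3(BJ)/def2-TZVP; the shift is +4.6 kcal/mol. Within the class, over 160 counted steps, the median shift is +5.4 kcal/mol, with eight of ten between +4.4 kcal/mol and +6.3 kcal/mol; this step is among those counted and lies inside that span. Given a further step of the class, the class's rule gives that step's reaction energy at B3LYP-D3(BJ)/def2-TZVP as the one at B3LYP-D3(BJ)/def2-SVP plus 5.4 kcal/mol, allowing 1.0 kcal/mol (how far that span reaches from its median); the margin tells how well the one level can stand in for the other in this class, not how accurate either is. For this step the rule yields -42.3 kcal/mol plus 5.4 kcal/mol, that is -36.9 kcal/mol; the calculation at B3LYP-D3(BJ)/def2-TZVP has -37.7 kcal/mol, 0.8 kcal/mol away, inside the margin; the rule aside, 4.6 kcal/mol separates the value at B3LYP-D3(BJ)/def2-SVP from the value at B3LYP-D3(BJ)/def2-TZVP. On the same geometries the more reliable ωB97M-V/def2-TZVP gives this step a reaction energy of -47.0 kcal/mol.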